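On seeing the structures, the forecaster thought at once of a migration: a nitrogen would leave one carbon and settle on another while the carbon skeleton falls apart beneath it. Let me take you through the case from there.

Look at the starting molecule, `C/[C:4](=[C:3](\N)[C:2](=O)O)[N:5](N)N`. C4 carries a methyl group and N5, and N5 in turn carries two amino groups. C3 is joined to C4 by a double bond and bears an amino group and the carboxyl carbon C2. What has to happen? N5-C2 forms, C2-C3 breaks, N5-C4 breaks, and you are left with `C[C:4]#[C:3]N` and `N[N:5](N)[C:2](=O)O`. The four reacting atoms C2, C3, C4 and N5 make up a ring of four at the transition state.

How did the forecaster get from this to a barrier? The forecaster reasoned that a shift within a four-membered array should be a costly, thermally forbidden kind of event. It reasoned that the migrating nitrogen would have to hover over the C3-C4 bond while the pi system is being rebuilt into a triple bond. Some relief was expected from N5 itself, which the forecaster pictured as readily transferred thanks to its lone pair and its two amino groups. The forecaster thought that C2 would be electrophilic enough to receive it. Weighing these, the forecaster expected a high barrier, though one eased by those helping features.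

What about the geometry? The forecaster expected the new N5-C2 contact to be still long at the saddle point. It guessed that N5-C4 would be stretched but would remain the shorter of the two. The forecaster assumed that the reaction would be neither strongly energy-releasing nor strongly energy-consuming, so it expected a transition state about midway between the two ends, a central one.

Now to the calculation, and you should take the geometry before any energy. Start with the bond that is being made. The optimised saddle point has N5-C2 measuring 1.53 Å at the transition state, against N5-C2 measuring 1.37 Å at the product end of the path. The blind forecast of 2.05 Å for N5-C2 at the transition state is 0.52 Å longer than the calculated value.

Next, the bond by which N5 lets go of the old carbon. It begins as N5-C4 measuring 1.38 Å at the reactant end of the path, and the saddle point shows N5-C4 measuring 2.26 Å at the transition state. On this distance, the forecast of 1.85 Å for N5-C4 is 0.41 Å shorter than the calculated value.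

And the carbon-carbon bond that has to be cut? In the computed structures you find C2-C3 measuring 1.47 Å at the reactant end of the path and C2-C3 measuring 1.73 Å at the transition state.

Lengths are one way of asking how far each bond has come; bond orders are another. A word on definitions: the bond orders are of Wiberg's kind, in the IAO basis and the charges are IAO charges, at B3LYP-D3(BJ)/def2-SVP. For the two bonds to nitrogen, N5-C2 stands at 70% of its change in bond order at the transition state, and N5-C4 stands at 80% of its change in bond order. For the carbon-carbon bond, C2-C3 stands at 46% of its change in bond order. You can set this bond against each of the others: at the transition state, C2-C3 is less advanced than N5-C2, and N5-C4 is further along than C2-C3 at the transition state. Meanwhile the bond between the two carbons of the future alkyne shows a C3-C4 bond order of 1.96 at the transition state. Over the whole set, on average the three forming and breaking bonds stand at 65% of their change in bond order. Where on the path does that put the saddle point? The blind forecast that the transition state would be central does not hold: the transition state is late.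

How high is the climb? Before you hear any energy, note the convention: what follows is electronic energy at ωB97M-V/def2-TZVP on geometries from B3LYP-D3(BJ)/def2-SVP in the gas phase wherever nothing else is named, with each barrier counted from the minimum at the reactant end of the path. The two ends of the path are separated by a 21.2 kcal/mol reaction energy in electronic energy between the minima at the two ends of the path at ωB97M-V/def2-TZVP//B3LYP-D3(BJ)/def2-SVP in the gas phase. At this level, the reaction is more energy-consuming than the forecaster assumed. As for the barrier itself, keeping the structures of the saddle point and of the minima on both sides as B3LYP-D3(BJ)/def2-SVP gave them, the barrier in electronic energy above the minimum at the reactant end of the path in the gas phase is 76.5 kcal/mol at B3LYP-D3(BJ)/def2-SVP, 74.9 kcal/mol at M06-2X/def2-TZVP and 73.7 kcal/mol at ωB97M-V/def2-TZVP. The blind forecast of 45.0 kcal/mol for the barrier in electronic energy above the minimum at the reactant end of the path at ωB97M-V/def2-TZVP//B3LYP-D3(BJ)/def2-SVP in the gas phase lies 28.7 kcal/mol under the calculated value.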